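`C[C:1]1=[C:3](c2ccccn2)[C@H:2]2CC[C@@H:5]1[C:4]2=[O:9]>>C[C:1]1=[CH:5]CC[CH:2]=[C:3]1c1ccccn1.[C-:4]#[O+:9]`

`C[C:1]1=[C:3](c2cccc(F)c2)[C@@H:2]2CC[C@H:5]1[C:4]2=[O:9]>>C[C:1]1=[CH:5]CC[CH:2]=[C:3]1c1cccc(F)c1.[C-:4]#[O+:9]`

The two reactions shown share their class: either one, taken from left to right as drawn, is a cheletropic loss of carbon monoxide from a cyclic ketone to a diene.

In the 2-pyridyl member and the 3-fluorophenyl member alike, one bicyclic ketone stands on the left-hand side: a six-membered carbon ring with one double bond, spanned by a one-atom carbonyl bridge. Each right-hand side holds two molecules, a six-membered carbon ring with two double bonds and carbon monoxide. The labels run the same way in both members. On the left, C4 is the carbonyl carbon, bonded to O9 and to the two bridgeheads C2 and C5; C1 carries the methyl group and is double-bonded to C3. Bonds C2-C4 and C5-C4 are gone on the right, where C4 and O9 make up the carbon monoxide, with C4-O9 drawn as a triple bond in place of the double bond of the ketone. The ring on the right has C2-C3 and C1-C5 as double bonds, both single on the left, and C3-C1, double on the left, stands there as a single bond. The one group changed is the ring substituent on C3: the 2-pyridyl member carries a pyridine ring joined through the carbon next to its nitrogen, the 3-fluorophenyl member a benzene ring bearing fluorine. On the left-hand side this group sits on C3, an atom of the C3-C1 double bond and a neighbour of C2, which holds a bond to C4. On the right-hand side it sits on C3 again, at the junction of the C2-C3 double bond and the C3-C1 single bond.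

Two reaction energies within 1.0 kcal/mol of each other are too close to call; otherwise the more negative one is named as the lower; the four numbers rest on the structures optimised at B3LYP-D3(BJ)/def2-SVP, on which the harmonic frequencies are computed at the same level; the four reaction energies are computed at B3LYP-D3(BJ)/def2-SVP for the gas phase; for both members the reaction energy is taken between the separate, relaxed molecules of the two sides, right-hand side less left-hand side; free energy is meant at 298.15 K, with each molecule as an ideal gas at 1 atm; two product molecules have more free motion than the one reactant had, and only the free energy counts that gain of entropy.

In electronic energy the 2-pyridyl member shows a reaction energy of 15.1 kcal/mol, the 3-fluorophenyl member one of 14.1 kcal/mol; the two differ by 1.0 kcal/mol: too close to call.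

In free energy the reaction energy of the 2-pyridyl member is 0.5 kcal/mol and that of the 3-fluorophenyl member -1.0 kcal/mol: a difference of 1.5 kcal/mol, and the 3-fluorophenyl member lies lower.

The 3-fluorophenyl member's reaction energy less the 2-pyridyl member's equals the energy of an exchange on paper, in which the 3-fluorophenyl member's reaction runs forwards and the 2-pyridyl member's backwards.

From electronic energy to free energy, -14.6 kcal/mol is the shift of the 2-pyridyl member's reaction energy and -15.1 kcal/mol that of the 3-fluorophenyl member's; that takes the difference from -1.0 kcal/mol to -1.5 kcal/mol: a change of 0.5 kcal/mol.

From 264 reactions of this class 320 pairs were formed and counted: 0.3 kcal/mol is the median size of a difference's change, 14.8 kcal/mol that of a reaction energy's shift; in eight pairs out of ten the change is 0.7 kcal/mol or less; ranking is possible in electronic energy for 192 pairs: in free energy the ranking comes out the same in 163, opposite in none, too close to call in 29; this pair is one of the pairs counted for the class.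

On a further pair from this class, the difference in electronic energy serves as the estimate in free energy, to within 0.7 kcal/mol eight times out of ten; in 163 of the 192 ranked pairs the lower member stays the same; one reaction energy alone shifts by 14.8 kcal/mol in the median, at least double the 0.3 kcal/mol of a difference; whether the harmonic treatment is right in itself, these counts do not say.

This pair: a change of 0.5 kcal/mol in the difference, within the 0.7 kcal/mol that covers eight pairs in ten; and a ranking is possible in free energy (the 3-fluorophenyl member lower) but not in electronic energy.

How often such an estimate holds was counted on some computed cases of the class; for further cases it may hold less often.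

B3LYP-D3(BJ)/def2-SVP puts the electronic reaction energies too high: on the same geometries ωB97M-V/def2-TZVP gives +10.3 kcal/mol for the 2-pyridyl member and +10.1 kcal/mol for the 3-fluorophenyl member. In free energy that makes -4.3 kcal/mol for the 2-pyridyl member, which is downhill, not uphill.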